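How high is the one barrier between this carbonyl oxide and its product?

The step as drawn is `N#CCC1(CC#N)CC[C:8](=[O+:3][O-:1])[CH2:7]C1>>N#CCC1(CC#N)CC[C:8]([O:3][OH:1])=[CH:7]C1`.

As drawn, from left to right, this step is a 1,4-shift of a hydrogen from the syn alkyl group of a carbonyl oxide to its end oxygen.

Which bonds have to change? H7 sits on C7 in the reactant and on O1 in the product, so H7-C7 breaks and H7-O1 forms. In the drawing, C7-C8 rises to a double bond and C8-O3 drops to a single bond. O3 bears the formal positive charge and O1 the formal negative one, and the product has neither.

What lies around the reacting atoms? O1 is bonded to O3, O3 to C8 and C8 to C7, and that chain links the two ends of the hydrogen's move. The six-membered ring carries two cyanomethyl groups on a single carbon. That carbon stands opposite C8.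

Where does H7 stand at the saddle point? The calculation finds H7-O1 at 1.38 Å and H7-C7 at 1.34 Å at the transition state. For comparison, the path begins with H7-C7 at 1.10 Å at the reactant end of the path and ends with H7-O1 at 0.97 Å at the product end of the path.

What motion carries the hydrogen across? The optimised structure has a single imaginary frequency of 1541i cm-1, and of the stretching of the two forming and breaking bonds in the imaginary mode, H7-O1 makes up 61%.

How far has each bond come? By bond order is meant the Wiberg bond order in the IAO basis, by charge the IAO charge, at B3LYP-D3(BJ)/def2-SVP. The two bonds to hydrogen stand at H7-O1 with a bond order of 0.36 at the transition state and H7-C7 with a bond order of 0.51. The other two bonds in the chain show C7-C8 with a bond order of 1.30 and C8-O3 with a bond order of 1.33. Measured against the two ends of the path, H7-O1 has covered 40% of the way to its product bond order, and H7-C7 has covered 44% of the way to its product bond order. H7-C7 and H7-O1 are about equally far along at the transition state, with a synchronicity of 0.96 at the transition state.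

Where between reactant and product does this point lie? Along the reaction coordinate, the transition state is central, and the path has a single stage.

Now the height. Unless something else is named, barriers are counted from the reactant at its lowest located minimum and given in electronic energy, in the gas phase, at ωB97X-D/def2-TZVP//B3LYP-D3(BJ)/def2-SVP. The climb comes out as a 16.2 kcal/mol barrier in electronic energy above the reactant at its lowest located minimum at ωB97X-D/def2-TZVP//B3LYP-D3(BJ)/def2-SVP in the gas phase.

Does a surrounding medium alter that height? For the one tested here, at B3LYP-D3(BJ)/def2-SVP, in electronic energy, the SMD (solvation model based on density) continuum model of acetonitrile in place of the gas phase raises the barrier, counted from the reactant at its lowest located minimum, by 2.8 kcal/mol.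

Where does the step end? Its end point is a reaction energy that comes to -20.6 kcal/mol in electronic energy between the reactant and the product, each at its lowest located minimum at ωB97X-D/def2-TZVP//B3LYP-D3(BJ)/def2-SVP in the gas phase.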